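In the reaction as drawn, `O=[S:1]1(=O)[CH2:7][C:9](F)=[C:2](Cl)[CH2:4]1>>O=[S:1]=O.F[C:9](=[CH2:7])[C:2](Cl)=[CH2:4]`, the two carbons bound to sulfur, C7 and C4, are methylene groups, and the halogens stand next to them: fluorine on C9, beside C7, and chlorine on C2, beside C4. The step drawn here, read from left to right, is a cheletropic loss of sulfur dioxide from a 3-sulfolene to a diene. The reactant is a five-membered ring of S1, C7, C9, C2 and C4, with two oxygens doubly bonded to the sulfur and no hydrogen on C9 or C2. Two bonds break, C7-S1 and C4-S1, and the ring opens into two molecules: sulfur dioxide, which holds S1, and an open chain of four carbons. C7-C9 rises to a double bond. C2-C4 rises to a double bond. C9-C2 drops to a single bond. C7 and C4 become the outer carbons of the diene, and C9 and C2 its inner pair. Barriers are heights above the reactant at its lowest located minimum; a solvent model enters by single points alone, on the geometries optimised in the gas phase; the level is B3LYP-D3(BJ)/def2-SVP throughout, and the kind of energy is electronic. In the gas phase this step's barrier is 19.5 kcal/mol; in a conductor-like polarizable continuum model of toluene it is 19.9 kcal/mol; that makes a shift of +0.4 kcal/mol. Among the steps counted for the class, 494 in all, the median of the shifts is +0.7 kcal/mol, and +0.1 kcal/mol to +1.2 kcal/mol is the span of eight in ten; this step belongs to those counted and lies within that span. When a further step of the class is taken up, the class's rule gives that step's barrier in the conductor-like model of toluene as the one in the gas phase plus 0.7 kcal/mol, the margin being 0.6 kcal/mol, the farthest that the span runs from its median; the margin is on the shift alone, not on how true the continuum model is; with 0.6 kcal/mol of margin on 0.7 kcal/mol, eight cases of ten share the sign of the shift, while its size runs from +0.1 kcal/mol to +1.2 kcal/mol. On the present step 19.5 kcal/mol plus 0.7 kcal/mol comes out at 20.2 kcal/mol; the calculation in the conductor-like model of toluene gives 19.9 kcal/mol, so that 0.3 kcal/mol lies between the two, inside the margin; without the 0.7 kcal/mol of the rule the gap is 0.4 kcal/mol. B3LYP-D3(BJ)/def2-SVP puts this step's gas-phase barrier too low: on the same geometries ωB97M-V/def2-TZVP gives 34.0 kcal/mol.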